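The ethoxy member: `CCO/[C:4]([C:1](CC)=[O:3])=[C:7](\C)[O:9][C:5](C)=O>>CCO/[C:4](=[C:1](\CC)[O:3][C:5](C)=O)[C:7](C)=[O:9]`. The trifluoromethyl member: `CC[C:1](=[O:3])/[C:4](C(F)(F)F)=[C:7](/C)[O:9][C:5](C)=O>>CC/[C:1]([O:3][C:5](C)=O)=[C:4](\C(F)(F)F)[C:7](C)=[O:9]`. Each of the two reactions drawn here, read from left to right, is a 1,5-shift of an acyl group between the two oxygens of an enol ester of a 1,3-dicarbonyl compound.

The two reactants differ at one position: C4 bears an ethoxy group in the ethoxy member and a trifluoromethyl group in the trifluoromethyl member, and the remaining atoms of the two drawings are the same. Each reactant is an enol ester. Its carbon-carbon double bond joins C4 to C7. C7 also carries a methyl group and O9, and O9 carries an acetyl group through the carbonyl carbon C5. C4 is also bonded to C1, a ketone carbon with an ethyl group and the carbonyl oxygen O3. In both reactions O3-C5 forms and O9-C5 breaks, which passes the acetyl group from O9 to O3. As drawn, C7-O9 rises to a double bond and O3-C1 drops to a single bond. C1-C4 rises to a double bond, and C4-C7 drops to a single bond. The varied group sits on C4, an atom of neither O3-C5 nor O9-C5; C4 is directly bonded to C1 and C7, the carbons that bear O3 and O9. Each product is an enol ester of the other carbonyl: C1 carries the ethyl group and the acetylated oxygen O3, and C7 is a methyl ketone carbon with O9 as its carbonyl oxygen.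

Every barrier below is computed at B3LYP-D3(BJ)/def2-SVP in the gas phase; each structure is optimised at B3LYP-D3(BJ)/def2-SVP, and the harmonic frequencies are computed on it at the same level; a barrier means, for both members, the height above the reactant at its lowest located minimum; at 1.0 kcal/mol or less a gap counts as too close to call; a free energy here means 298.15 K and an ideal gas at 1 atm for every molecule. In electronic energy the barrier is 14.0 kcal/mol for the ethoxy member and 10.1 kcal/mol for the trifluoromethyl member, a gap of 3.9 kcal/mol with the trifluoromethyl member as the lower. In free energy one finds a barrier of 16.0 kcal/mol for the ethoxy member and of 11.6 kcal/mol for the trifluoromethyl member; the gap is 4.4 kcal/mol, and the lower barrier is the trifluoromethyl member's. The ethoxy member's barrier moves by +2.0 kcal/mol from electronic energy to free energy, the trifluoromethyl member's by +1.5 kcal/mol; the gap between the two, counted as the trifluoromethyl member's barrier less the ethoxy member's, changes from -3.9 kcal/mol to -4.4 kcal/mol, by 0.5 kcal/mol. Taking the counted pairs of the class together, 311 pairs of 235 reactions, by size, the median move is 0.6 kcal/mol for a barrier and 0.4 kcal/mol for a gap, and eight gaps of ten move by 0.7 kcal/mol or less; of the 175 pairs whose gap is called in electronic energy, the order is kept in free energy by 148, turned round by none and too close to call for 27; this pair is among those counted. With a further pair of the class in view, the gap in free energy is estimated as the gap in electronic energy, plus or minus 0.7 kcal/mol in eight cases of ten; the barriers themselves move somewhat further: 0.6 kcal/mol in the median against 0.4 kcal/mol, less than twice as far; these numbers leave aside how near the harmonic treatment comes to the truth. With 0.5 kcal/mol, the move of this pair's gap lies within the 0.7 kcal/mol that eight of ten keep; the pair's order holds: the trifluoromethyl member has the lower barrier in electronic energy and in free energy.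

How often such an estimate holds was counted on some computed cases of the class; for further cases it may hold less often.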